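`COC(=O)[C:1]#[N+:6][O-:2].FC(F)(F)Oc1ccc([C:4]#[N:8])cc1`

Start with what sits on the reacting atoms. In the nitrile oxide, the carbon C1 carries a methyl ester group directly, its neighbour N6 is the positively charged nitrogen, and O2 is the negatively charged oxygen. In the other partner, the cyano carbon C4 is attached to a benzene ring, and that ring has a trifluoromethoxy group para to the cyano group. The cyano nitrogen N8 carries no group at all. The reaction as drawn is `COC(=O)[C:1]#[N+:6][O-:2].FC(F)(F)Oc1ccc([C:4]#[N:8])cc1>>COC(=O)[c:1]1[n:6][o:2][c:4](-c2ccc(OC(F)(F)F)cc2)[n:8]1`.

Two bonds form, C1-N8 and O2-C4, and a ring of five atoms closes: C1, N6, O2, C4 and N8. The triple bonds C1-N6 and N8-C4 both end up inside that ring. The step drawn here, read from left to right, is a 1,3-dipolar cycloaddition of a nitrile oxide to a cyano group.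

The saddle point and the minima on both sides were optimised at B3LYP-D3(BJ)/def2-SVP. Every other level here is a single point on those same structures. Before I quote a barrier for this pair, I want to see it level by level. How high is the barrier, how much energy comes out, and how far apart do the numbers lie from one level to the next?

Here the level is B3LYP-D3(BJ)/def2-SVP in the gas phase, energies are told in electronic energy and a barrier is measured from the separated molecules, save where something else is named. For the climb, the calculation finds a 10.0 kcal/mol barrier above the separated molecules, in electronic energy at B3LYP-D3(BJ)/def2-SVP in the gas phase. For the whole step it has a reaction energy that comes to -56.4 kcal/mol between the separate, relaxed molecules of the two sides, in electronic energy at B3LYP-D3(BJ)/def2-SVP in the gas phase.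

The next level swaps the basis set alone. What does that do to the numbers? The step now costs an 8.9 kcal/mol barrier above the separated molecules, in electronic energy at B3LYP-D3(BJ)/6-31G(d)//B3LYP-D3(BJ)/def2-SVP in the gas phase. Beside it stands a reaction energy that comes to -58.6 kcal/mol between the separate, relaxed molecules of the two sides, in electronic energy at B3LYP-D3(BJ)/6-31G(d)//B3LYP-D3(BJ)/def2-SVP in the gas phase. Put against the starting level, going from B3LYP-D3(BJ)/def2-SVP to B3LYP-D3(BJ)/6-31G(d)//B3LYP-D3(BJ)/def2-SVP, in electronic energy in the gas phase, lowers the barrier, counted from the separated molecules, by 1.1 kcal/mol.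

Now keep the basis set of the optimisation and change the functional. This single point has a 13.6 kcal/mol barrier above the separated molecules, in electronic energy at ωB97X-D/def2-SVP//B3LYP-D3(BJ)/def2-SVP in the gas phase. The step overall comes with a reaction energy that comes to -63.1 kcal/mol between the separate, relaxed molecules of the two sides, in electronic energy at ωB97X-D/def2-SVP//B3LYP-D3(BJ)/def2-SVP in the gas phase. As a shift, going from B3LYP-D3(BJ)/def2-SVP to ωB97X-D/def2-SVP//B3LYP-D3(BJ)/def2-SVP, in electronic energy in the gas phase, raises the barrier, counted from the separated molecules, by 3.6 kcal/mol.

Three levels remain, and they share one basis set, a different one from the optimisation's. Take them one at a time. The calculation next has a 12.6 kcal/mol barrier above the separated molecules, in electronic energy at PBE0-D3(BJ)/def2-TZVP//B3LYP-D3(BJ)/def2-SVP in the gas phase. With it goes a reaction energy that comes to -60.7 kcal/mol between the separate, relaxed molecules of the two sides, in electronic energy at PBE0-D3(BJ)/def2-TZVP//B3LYP-D3(BJ)/def2-SVP in the gas phase. In shift terms, going from B3LYP-D3(BJ)/def2-SVP to PBE0-D3(BJ)/def2-TZVP//B3LYP-D3(BJ)/def2-SVP, in electronic energy in the gas phase, raises the barrier, counted from the separated molecules, by 2.6 kcal/mol.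

What about the second of the three? Here the step costs a 16.7 kcal/mol barrier above the separated molecules, in electronic energy at M06-2X/def2-TZVP//B3LYP-D3(BJ)/def2-SVP in the gas phase. Its partner number is a reaction energy that comes to -58.2 kcal/mol between the separate, relaxed molecules of the two sides, in electronic energy at M06-2X/def2-TZVP//B3LYP-D3(BJ)/def2-SVP in the gas phase. Again as a shift, going from B3LYP-D3(BJ)/def2-SVP to M06-2X/def2-TZVP//B3LYP-D3(BJ)/def2-SVP, in electronic energy in the gas phase, raises the barrier, counted from the separated molecules, by 6.7 kcal/mol.

That leaves the third. Its single point comes to a 13.9 kcal/mol barrier above the separated molecules, in electronic energy at ωB97M-V/def2-TZVP//B3LYP-D3(BJ)/def2-SVP in the gas phase. For the whole step there is a reaction energy that comes to -61.3 kcal/mol between the separate, relaxed molecules of the two sides, in electronic energy at ωB97M-V/def2-TZVP//B3LYP-D3(BJ)/def2-SVP in the gas phase. The last shift on my list: going from B3LYP-D3(BJ)/def2-SVP to ωB97M-V/def2-TZVP//B3LYP-D3(BJ)/def2-SVP, in electronic energy in the gas phase, raises the barrier, counted from the separated molecules, by 3.9 kcal/mol.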